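`COC(=O)c1ccc([C@H:7]2[CH2:8][CH:6]=[N:2]2)cc1`

The bonds that have to change here are C8-C7, C8-C6, N2-C7 and C6-N2, in the reaction `COC(=O)c1ccc([C@H:7]2[CH2:8][CH:6]=[N:2]2)cc1>>COC(=O)c1ccc(/[CH:7]=[N:2]/[CH:6]=[CH2:8])cc1`. The step drawn here, read from left to right, is a four-electron ring opening of a 1-azetine. The reactant holds a four-membered ring of three carbons and one nitrogen. Around that ring the atoms run C7, C8, C6, N2 and back to C7. C7 is a saturated carbon and a stereocentre as drawn: it bears one hydrogen and a benzene ring, and it is joined to C8 and N2. C8 is a methylene group that links C7 to C6. C6 bears one hydrogen and is double-bonded to N2. N2 bears no hydrogen and is single-bonded to C7. The benzene ring carries a methyl ester group in the para position to C7, and no bond of that ring or of the ester group stands among those that change. Neither side of the reaction carries a formal charge, one molecule gives one molecule, and the two are isomers. No hydrogen moves between the two structures. C8-C7 breaks, and that opens the ring. C8-C6 rises to a double bond, N2-C7 rises to a double bond, and C6-N2 drops to a single bond. The product is an open chain in which C8 is a methylene end, C7 is a stereocentre no more, and the C6-N2 bond stands between two double bonds, drawn with the benzene ring and C6 on opposite sides of N2-C7. Both barriers are electronic energies in the gas phase, counted from the reactant at its lowest located minimum, on geometries from B3LYP-D3(BJ)/def2-SVP. 26.2 kcal/mol at B3LYP-D3(BJ)/def2-SVP, 24.8 kcal/mol at B3LYP-D3(BJ)/def2-TZVP: this step's barrier moves by -1.4 kcal/mol between the two. The class's own record, 328 steps computed alike: a median move of -1.3 kcal/mol, eight of ten from -1.7 kcal/mol to -0.7 kcal/mol: this step lies inside that span. The barrier at B3LYP-D3(BJ)/def2-SVP with the class's median added came within 0.6 kcal/mol of the barrier at B3LYP-D3(BJ)/def2-TZVP in eight of ten or more of these steps: allow for as much on a next step of the class. This step's own sum, 24.9 kcal/mol, misses its barrier at B3LYP-D3(BJ)/def2-TZVP by 0.1 kcal/mol: within the allowance.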